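Bonds to make and break, by label, in `C[C:4]1=[CH:5]C[CH:1]=[CH:2]1.O=C[C:7](Br)=[CH2:3]>>C[C:4]1=[CH:2][C@@H:1]2C[C@H:5]1[CH2:3][C@:7]2(Br)C=O`.

As drawn, from left to right, this step is a Diels-Alder reaction.

Two bonds form: C5-C3 and C1-C7. None breaks outright. C5-C4, C2-C1 and C3-C7 each drop to a single bond, and C4-C2 rises to a double bond. On the left, `C[C:4]1=[CH:5]C[CH:1]=[CH:2]1` is a methylcyclopentadiene, a five-membered carbon ring with C5-C4 and C2-C1 as its double bonds, joined through the single bond C4-C2. An unlabelled methylene links C5 and C1. The methyl group stands on C4, an inner carbon of the diene, and the ends C5 and C1 carry one hydrogen each. Its partner `[CH2:3]=[C:7](Br)C=O` is a bromo-substituted acrolein: C7 bears the bromine and the formyl group, and C3 is the methylene end, double-bonded to C7. On the right, `C[C:4]1=[CH:2][C@@H:1]2C[C@H:5]1[CH2:3][C@:7]2(Br)C=O` is a bicycle. Its six-membered ring runs through C1, C2, C4, C5, C3 and C7, and the unlabelled methylene bridges C1 and C5 across that ring. C7 is now bonded to C1, C3, the bromine and the formyl carbon, with no hydrogen on it. The methyl group sits on the new double bond, at C4.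

Electronic energies in the gas phase are used throughout; a reaction energy is the difference between the separate, relaxed molecules of the two sides; both levels are run on one set of geometries, from B3LYP-D3(BJ)/def2-SVP. At B3LYP/def2-SVP this step's reaction energy is -21.2 kcal/mol; at B3LYP-D3(BJ)/def2-SVP it is -31.3 kcal/mol: a shift of -10.1 kcal/mol. For this class (4,069 counted steps), the shift has a median of -9.3 kcal/mol, eight of ten from -11.3 kcal/mol to -7.7 kcal/mol; among those counted, this step lies inside that span. On a further step of the class, the class's rule gives that step's reaction energy at B3LYP-D3(BJ)/def2-SVP as the one at B3LYP/def2-SVP less 9.3 kcal/mol, with a margin of 2.0 kcal/mol, that span's farthest reach from its median; it is the shift's spread that the margin measures: how near either level comes to the true value is another matter. Worked on this step, -21.2 kcal/mol less 9.3 kcal/mol makes -30.5 kcal/mol; the calculation at B3LYP-D3(BJ)/def2-SVP has -31.3 kcal/mol; the difference, 0.8 kcal/mol, is inside the margin.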